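`CC[C:6]#[N+:1][CH-:3]/[C:5](C)=[N:9]/c1cc(F)cc(F)c1`

A: Here an ethyl group sits on C6, and a phenyl ring with two fluorines sits on N9: `CC[C:6]#[N+:1][CH-:3]/[C:5](C)=[N:9]/c1cc(F)cc(F)c1>>CC[c:6]1[n:1][cH:3][c:5](C)[n:9]1-c1cc(F)cc(F)c1`. Next to N9 stands C5, which carries a methyl group and is drawn double-bonded to N9. C3 bears one hydrogen and links C5 to N1. N1 carries the formal positive charge and is drawn triple-bonded to C6, while C3 carries the formal negative charge.

B: So the chain runs C6, N1, C3, C5, N9, with the two formal charges on neighbouring atoms. Which bond must form?

A: C6-N9 forms, and it joins the two ends of that chain. The drawn product holds a five-membered ring with two nitrogens, and each substituent stays on its atom. The step drawn here, read from left to right, is a ring closure of a C-imidoyl nitrile ylide to an imidazole.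

B: Then the open matters are numbers. How high is the saddle point on the way to that ring? Counted from where? And how far does the figure move from one level to the next?

A: Begin with the setting. The setting, unless another is named: electronic energy, ωB97M-V/def2-TZVP//B3LYP-D3(BJ)/def2-SVP, the gas phase, with a barrier measured from the reactant at its lowest located minimum. The computed saddle point of this step gives a 0.7 kcal/mol barrier at ωB97M-V/def2-TZVP//B3LYP-D3(BJ)/def2-SVP in the gas phase, in electronic energy, above the reactant at its lowest located minimum.

B: That count starts from the reactant at its lowest located minimum. The path of this step also has a minimum at its reactant end, a starting point of its own. How high is the saddle point from there?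

A: The second count comes out as a 0.7 kcal/mol barrier at ωB97M-V/def2-TZVP//B3LYP-D3(BJ)/def2-SVP in the gas phase, in electronic energy, above the minimum at the reactant end of the path.

B: Now keep the structures as they are and change the level. What does each one give?

A: Keeping the structures of the saddle point and of the minima on both sides as B3LYP-D3(BJ)/def2-SVP gave them, the barrier in electronic energy above the reactant at its lowest located minimum in the gas phase is 1.1 kcal/mol at B3LYP-D3(BJ)/def2-SVP, 1.0 kcal/mol at B3LYP-D3(BJ)/6-31G(d), 1.1 kcal/mol at PBE0-D3(BJ)/def2-SVP, 1.3 kcal/mol at ωB97X-D/def2-TZVP and 0.7 kcal/mol at ωB97M-V/def2-TZVP.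

B: And what is each shift against the level that produced the geometries?

A: Taking them in turn, in electronic energy in the gas phase, the change from B3LYP-D3(BJ)/def2-SVP to B3LYP-D3(BJ)/6-31G(d)//B3LYP-D3(BJ)/def2-SVP moves the barrier, counted from the reactant at its lowest located minimum, by 0.1 kcal/mol: the two values count as about the same. Next, in electronic energy in the gas phase, the change from B3LYP-D3(BJ)/def2-SVP to PBE0-D3(BJ)/def2-SVP//B3LYP-D3(BJ)/def2-SVP moves the barrier, counted from the reactant at its lowest located minimum, by 0.0 kcal/mol: the two values count as about the same. Last, in electronic energy in the gas phase, the change from B3LYP-D3(BJ)/def2-SVP to ωB97X-D/def2-TZVP//B3LYP-D3(BJ)/def2-SVP moves the barrier, counted from the reactant at its lowest located minimum, by 0.2 kcal/mol: the two values count as about the same.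

B: Where does the step lead, once the ring has closed?

A: The step has a -60.7 kcal/mol reaction energy at ωB97M-V/def2-TZVP//B3LYP-D3(BJ)/def2-SVP in the gas phase, in electronic energy, between the minima at the two ends of the path. It also has a -53.6 kcal/mol reaction energy at B3LYP-D3(BJ)/def2-SVP in the gas phase, in electronic energy, between the minima at the two ends of the path.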